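`C[C@@]1(C(F)(F)F)C[C@@H:4]2[CH:2]=[CH:6][C@H:1]1[C:7](=O)[O:9]2`

C1-C7 and C4-O9 have to break in `C[C@@]1(C(F)(F)F)C[C@@H:4]2[CH:2]=[CH:6][C@H:1]1[C:7](=O)[O:9]2>>O=[C:7]=[O:9].C[C@@]1(C(F)(F)F)C[CH:4]=[CH:2][CH:6]=[CH:1]1`, and every other change lies between atoms already joined. As drawn, from left to right, this step is a retro-Diels-Alder loss of carbon dioxide from the bicyclic adduct of a 2-pyrone and an alkene.

What is the reactant? It is a bicyclic lactone. Its six-membered carbocycle runs through C1, C6, C2, C4, a methylene carbon and a quaternary carbon, and C2 and C6 are joined by a double bond. A two-atom bridge spans C1 and C4: the carbonyl carbon C7 is bonded to C1, and the ring oxygen O9 to C4.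

What stands at the reacting atoms? C1 and C4 each bear one hydrogen and are stereocentres. C1 is also bonded to the quaternary carbon, which carries a methyl group and a trifluoromethyl group; C4 is also bonded to the methylene carbon.

What is new in the products? O9-C7 rises to a double bond in carbon dioxide. In the six-membered ring, now a cyclohexadiene, C1-C6 and C2-C4 rise to double bonds and C6-C2 drops to a single bond; C1 and C4 are now alkene carbons with one hydrogen each.

Both barriers are electronic energies in the gas phase, counted from the reactant at its lowest located minimum, on geometries from B3LYP-D3(BJ)/def2-SVP. -2.6 kcal/mol: by so much this step's barrier moves from B3LYP-D3(BJ)/def2-SVP, 30.9 kcal/mol, to B3LYP-D3(BJ)/def2-TZVP, 28.3 kcal/mol. That move has a median of -2.4 kcal/mol in its class (244 steps computed alike) and runs from -3.0 kcal/mol to -1.9 kcal/mol in eight of ten: this step lies inside that span. The barrier at B3LYP-D3(BJ)/def2-TZVP of a next step computed alike is estimated by its barrier at B3LYP-D3(BJ)/def2-SVP with the class's median added, give or take 0.6 kcal/mol: the sum lay that near in eight of ten or more of the steps counted. This step's own barriers, 30.9 kcal/mol at B3LYP-D3(BJ)/def2-SVP and 28.3 kcal/mol at B3LYP-D3(BJ)/def2-TZVP, differ by 2.6 kcal/mol; once the median is added the distance is 0.2 kcal/mol (the sum: 28.5 kcal/mol): within the allowance. This step is not among the 244 steps counted. This step's barrier is better taken from ωB97M-V/def2-TZVP, which on the same geometries gives 37.4 kcal/mol.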